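`Fc1ccccc1[C:5]#[N+:1][S-:3].FC(F)(F)[C:2]#[CH:6]>>Fc1ccccc1-[c:5]1[n:1][s:3][cH:6][c:2]1C(F)(F)F`

`Fc1ccccc1[C:5]#[N+:1][S-:3].CS[C:2]#[CH:6]>>CS[c:2]1[c:5](-c2ccccc2F)[n:1][s:3][cH:6]1`

The two reactions drawn here belong to one class: read from left to right, each is a 1,3-dipolar cycloaddition of a nitrile sulfide to an alkyne.

What stays the same in the trifluoromethyl member and the methylthio member is the nitrile sulfide: a chain of C5, N1 and S3, with a triple bond C5-N1, a formal positive charge on N1 and a formal negative charge on S3. C5 carries a phenyl ring with a fluorine on the ring position next to the point of attachment. The partner in each case is a terminal alkyne, with a triple bond C2-C6 and a hydrogen on C6. Two bonds form in each reaction: C5-C2 and S3-C6. No bond is drawn as breaking. The triple bonds C5-N1 and C2-C6 of the reactants stand in the product as bonds of a ring. The product of each reaction holds a five-membered ring, an isothiazole. Its atoms run S3, N1, C5, C2, C6 and back to S3, with the fluorophenyl ring on C5 and the hydrogen still on C6. The one group that is changed stands on C2: the trifluoromethyl member has a trifluoromethyl group there, joined through its carbon, and the methylthio member has a methylthio group, joined through its sulfur. C2 is an atom that gains a bond, C5-C2, and the changed group sits directly on it. In each product that group stays on C2, the ring carbon between C5 and C6.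

The barriers are given in electronic energy, in the gas phase; both levels use one set of geometries, optimised at B3LYP-D3(BJ)/def2-SVP; for either member a barrier is the height above the separated molecules; at 1.0 kcal/mol or less a gap counts as too close to call. For the trifluoromethyl member the barrier at M06-2X/def2-TZVP is 8.5 kcal/mol, for the methylthio member it is 11.2 kcal/mol; the gap is 2.7 kcal/mol, and the lower barrier is the trifluoromethyl member's. At ωB97M-V/def2-TZVP one finds a barrier of 6.3 kcal/mol for the trifluoromethyl member and of 8.9 kcal/mol for the methylthio member: the two lie 2.6 kcal/mol apart, and the trifluoromethyl member has the lower barrier. Going from M06-2X/def2-TZVP to ωB97M-V/def2-TZVP, the barrier of the trifluoromethyl member moves by -2.2 kcal/mol, that of the methylthio member by -2.3 kcal/mol; with its sign, as the methylthio member's barrier less the trifluoromethyl member's, the gap reads +2.7 kcal/mol and then +2.6 kcal/mol: a move of 0.1 kcal/mol. Among 363 counted pairs that 281 reactions of the class form, the median size of a barrier's move is 1.9 kcal/mol, that of a gap's move 0.1 kcal/mol; 0.4 kcal/mol or less is the move of eight gaps in ten; where the gap is called at M06-2X/def2-TZVP, in 131 pairs, the order holds at ωB97M-V/def2-TZVP in 108, turns in none and is too close to call in 23; the count takes in this pair too. With a further pair of the class in view, the gap at M06-2X/def2-TZVP carries over to ωB97M-V/def2-TZVP as it is, within 0.4 kcal/mol in eight cases of ten; a barrier by itself moves by 1.9 kcal/mol in the median, at least twice as far as a gap (0.1 kcal/mol); these numbers leave aside how near either level comes to the truth. Worked on this pair: a move of 0.1 kcal/mol, within the allowance of 0.4 kcal/mol; the pair's order holds: the trifluoromethyl member has the lower barrier at M06-2X/def2-TZVP and at ωB97M-V/def2-TZVP.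

How often such an estimate holds was counted on some computed cases of the class; for further cases it may hold less often.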